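Start with the drawing, and read it slowly with me: `O=C[c:9]1nc[cH:2][n:8][n:1]1.CC(C)(C)C[C:4]#[CH:3]>>CC(C)(C)C[c:4]1[c:9](C=O)nc[cH:2][cH:3]1.[N:8]#[N:1]`. What sits on the reacting atoms? The six-membered ring on the left holds three nitrogens. C9 carries the formyl group and is bonded to N1 and to the one ring nitrogen without a label. C2 carries a hydrogen and is bonded to N8. N1 and N8 are bonded to each other. In the alkyne, C3 is the terminal carbon with its hydrogen, and C4 carries a neopentyl group.

Now compare the two sides, as you can from the drawing alone. Which bonds must change? C9-C4 and C2-C3 form, C9-N1 and N8-C2 break, and N1 and N8 leave as dinitrogen. The carbon with the formyl group and the carbon with the neopentyl group end up as neighbours in a new six-membered ring with one nitrogen.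

As drawn, from left to right, this step is a Diels-Alder reaction of a triazine or pyridazine with an alkyne in which dinitrogen leaves in the same kinetic step. From the saddle point the path followed at this level leads down to the aromatic ring and dinitrogen and passes the bicyclic adduct's geometry without stopping at a minimum.

The saddle point and the minima on both sides were optimised at B3LYP-D3(BJ)/def2-SVP, and every other level you meet here is a single point on those geometries. So two questions are open for you. What does going to another level do to this one barrier, and how high is the barrier at each level? Here the level is B3LYP-D3(BJ)/def2-SVP in the gas phase, energies are told in electronic energy and a barrier is measured from the separated molecules, save where something else is named.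

Take the shifts in turn, starting with the two level names that share a stem with the geometry's own. From B3LYP-D3(BJ)/def2-SVP to B3LYP/6-31G(d)//B3LYP-D3(BJ)/def2-SVP the barrier, counted from the separated molecules, rises by 8.0 kcal/mol; both barriers are in electronic energy in the gas phase. Keep the stem and change the basis set, and you get this: from B3LYP-D3(BJ)/def2-SVP to B3LYP-D3(BJ)/def2-TZVP//B3LYP-D3(BJ)/def2-SVP the barrier, counted from the separated molecules, rises by 3.1 kcal/mol; both barriers are in electronic energy in the gas phase.

Then come three levels with another functional in the name. From B3LYP-D3(BJ)/def2-SVP to M06-2X/def2-TZVP//B3LYP-D3(BJ)/def2-SVP the barrier, counted from the separated molecules, rises by 5.5 kcal/mol; both barriers are in electronic energy in the gas phase. Next, from B3LYP-D3(BJ)/def2-SVP to ωB97M-V/def2-TZVP//B3LYP-D3(BJ)/def2-SVP the barrier, counted from the separated molecules, rises by 5.2 kcal/mol; both barriers are in electronic energy in the gas phase. And the third one? From B3LYP-D3(BJ)/def2-SVP to ωB97X-D/6-311+G(d,p)//B3LYP-D3(BJ)/def2-SVP the barrier, counted from the separated molecules, rises by 5.3 kcal/mol; both barriers are in electronic energy in the gas phase.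

So how high is the saddle point at each of them? In the calculation, keeping the structures of the saddle point and of the minima on both sides as B3LYP-D3(BJ)/def2-SVP gave them, the barrier in electronic energy above the separated molecules in the gas phase is 17.3 kcal/mol at B3LYP-D3(BJ)/def2-SVP, 25.3 kcal/mol at B3LYP/6-31G(d), 20.4 kcal/mol at B3LYP-D3(BJ)/def2-TZVP, 22.8 kcal/mol at M06-2X/def2-TZVP, 22.5 kcal/mol at ωB97M-V/def2-TZVP and 22.6 kcal/mol at ωB97X-D/6-311+G(d,p).

Now look at the two ends of the reaction. What lies between the separate molecules on the left and those on the right? The calculation has a -103.4 kcal/mol reaction energy in electronic energy between the separate, relaxed molecules of the two sides at B3LYP-D3(BJ)/def2-SVP in the gas phase, and beside it stands a -97.7 kcal/mol reaction energy in electronic energy between the separate, relaxed molecules of the two sides at B3LYP/6-31G(d)//B3LYP-D3(BJ)/def2-SVP in the gas phase. With the same stem and the other basis set you find a -101.4 kcal/mol reaction energy in electronic energy between the separate, relaxed molecules of the two sides at B3LYP-D3(BJ)/def2-TZVP//B3LYP-D3(BJ)/def2-SVP in the gas phase. The next two entries are a -102.1 kcal/mol reaction energy in electronic energy between the separate, relaxed molecules of the two sides at M06-2X/def2-TZVP//B3LYP-D3(BJ)/def2-SVP in the gas phase and a -103.4 kcal/mol reaction energy in electronic energy between the separate, relaxed molecules of the two sides at ωB97M-V/def2-TZVP//B3LYP-D3(BJ)/def2-SVP in the gas phase. You close the round with a -103.5 kcal/mol reaction energy in electronic energy between the separate, relaxed molecules of the two sides at ωB97X-D/6-311+G(d,p)//B3LYP-D3(BJ)/def2-SVP in the gas phase.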